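`C[CH:8]=[N+:5]=[N-:2].CCC[C:6]#[N:9]>>CCC[C:6]1=[N:9][N:2]=[N:5][C@@H:8]1C`

`C[CH:8]=[N+:5]=[N-:2].COC[C:6]#[N:9]>>COC[C:6]1=[N:9][N:2]=[N:5][C@H:8]1C`

The pair shown is made of two reactions of a single class: from left to right as drawn, a 1,3-dipolar cycloaddition of a diazo compound to a cyano group each time.

The single change is on C6: the propyl member has a propyl group there, the methoxymethyl member a methoxymethyl group, with an oxygen in place of the middle carbon of the chain. On the left-hand side of each reaction stand two molecules: the diazo compound, with its chain C8, N5, N2, and the partner carrying the cyano group C6-N9. On the right-hand side stands one molecule, a five-membered ring of C6, N9, N2, N5 and C8. That ring has two bonds absent on the left, C8-C6 and N2-N9. C8-N5, double on the left, is single on the right; C6-N9, triple on the left, is double on the right. The formal charges on N5 and N2 are gone. The changed group sits directly on C6, an atom whose bonds change: on the cyano carbon at the left, on the ring carbon at the right. In the methoxymethyl group the oxygen stands one carbon away from C6.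

Two reaction energies within 1.0 kcal/mol of each other are too close to call; otherwise the more negative one is named as the lower; reactants and products keep their gas-phase structures, and the solvent model is applied to these in a single-point calculation; right-hand side less left-hand side, taken between the separate, relaxed molecules of the two sides: that is either member's reaction energy; the reaction energies compared are electronic ones, from the single level B3LYP-D3(BJ)/def2-SVP. Taken in the gas phase, the reaction energy is -12.5 kcal/mol in the propyl member's case and -16.0 kcal/mol in the methoxymethyl member's, so that the methoxymethyl member lies 3.5 kcal/mol lower. In a conductor-like polarizable continuum model of toluene, -13.2 kcal/mol is computed as the reaction energy of the propyl member, -16.3 kcal/mol as that of the methoxymethyl member: a difference of 3.1 kcal/mol, and the methoxymethyl member lies lower. The methoxymethyl member's reaction energy less the propyl member's equals the energy of an exchange on paper, in which the methoxymethyl member's reaction runs forwards and the propyl member's backwards. The propyl member's reaction energy shifts by -0.7 kcal/mol between the gas phase and the conductor-like model of toluene; the methoxymethyl member's shifts by -0.3 kcal/mol; that takes the difference from -3.5 kcal/mol to -3.1 kcal/mol: a change of 0.4 kcal/mol. The count for this class covers 47 pairs built from 39 reactions: by size, reaction energies shift by 0.8 kcal/mol in the median and differences change by 0.5 kcal/mol; eight in ten differences change by no more than 1.3 kcal/mol; a lower member can be named in the gas phase in 38 pairs: in the conductor-like model of toluene the same member is lower in 29, the other in none, and the call is too close in 9; this pair is part of that count. On a further pair from this class, take the difference in the conductor-like model of toluene to be its value in the gas phase: within 1.3 kcal/mol of that value eight times out of ten; of the 38 ranked pairs the ranking survives in 29; the 0.5 kcal/mol of a difference compares with 0.8 kcal/mol for a reaction energy on its own: larger, though not double; the accuracy of the continuum model is not what these counts test. The rule, applied to this pair, misses by 0.4 kcal/mol, within the 1.3 kcal/mol allowed; and the methoxymethyl member keeps the lower reaction energy from the gas phase to the conductor-like model of toluene.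

How often such an estimate holds was counted on some computed cases of the class; for further cases it may hold less often.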